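The problem: the reactant `NC(=O)/C=C/O` falls apart in one step, `N[C:5](=O)/[CH:1]=[CH:7]/O>>N[CH:5]=O.O[C:7]#[CH:1]`, into `NC=O` and `C#CO`. How high is the barrier, and where between the two sides does the transition state lie? Unless something else is named, an energy here is an electronic energy at B3LYP-D3/TZVP in the gas phase, and a barrier is counted from the reactant as the data set optimised it on its own. The saddle point and the energies, at B3LYP-D3/TZVP, come from the RGD1 data set, which assigned the saddle point to this reaction with a trained classifier and reports no path followed from it at a DFT level; ours, on the data set's geometries, are the bond orders and charges, at B3LYP-D3(BJ)/def2-SVP.

Which bonds change? In the reactant C5 is the carbonyl carbon of the amide group and is bonded to C1. C1 is doubly bonded to C7, and C7 carries the hydroxyl group and H7. In the products the former H7 sits on C5, and C1 and C7 are joined by a triple bond. So C5-H7 forms, C7-H7 breaks and C5-C1 breaks.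

What shape must the transition state have? H7 is handed between two carbons that are both attached to C1, so the reacting atoms C5, C1, C7 and H7 close a ring of four.

What would one expect from the structures alone? The forecaster reasoned that a hydrogen bridging two carbons in so small a ring would find poor orbital overlap, and it reasoned that this alone should make the barrier very high. The forecaster argued that the products should be thermodynamically unattractive, because the conjugation of the carbonyl group with the double bond would be given up. It therefore expected a high transition state with C5-C1 stretched well beyond a single bond. The hydrogen was expected to hang roughly between its two carbons, somewhat closer to C5.

How high is the barrier? The calculation gives a 121.3 kcal/mol barrier in electronic energy at B3LYP-D3/TZVP in the gas phase (above the reactant as the data set optimised it on its own). On the height: the blind forecast of 78.0 kcal/mol for the barrier in electronic energy at B3LYP-D3/TZVP in the gas phase (above the reactant as the data set optimised it on its own) was 43.3 kcal/mol too low.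

What do the products cost? The calculation gives a 53.6 kcal/mol reaction energy in electronic energy at B3LYP-D3/TZVP in the gas phase (between the molecules of the two sides, each as the data set optimised it on its own). For the back reaction it gives a reverse barrier in electronic energy at B3LYP-D3/TZVP in the gas phase (above the separate products, each as the data set optimised it on its own) that comes to 67.7 kcal/mol.

Where are the atoms at the saddle point? The calculated geometry has C5-H7 at 1.25 Å and C7-H7 at 1.84 Å and C5-C1 at 1.63 Å at the transition state. On the new bond to hydrogen: the forecast of 1.45 Å for C5-H7 was 0.20 Å too long. On the carbon-carbon bond that is given up: the forecast of 2.10 Å for C5-C1 was 0.47 Å too long.

How far has each bond changed? A word on the measure comes before the values: the bond orders are of Wiberg's kind, in the IAO basis and the charges are IAO charges, at B3LYP-D3(BJ)/def2-SVP on the data set's geometries. For the hydrogen, C5-H7 stands at 74% of its change in bond order at the transition state, and C7-H7 stands at 84% of its change in bond order. For the carbon skeleton, C5-C1 stands at 28% of its change in bond order, and the calculation finds a bond order of 2.02 for C7-C1. Setting the hydrogen transfer beside the carbon-carbon cleavage: at the transition state, C5-H7 is further along than C5-C1, and at the transition state, C5-C1 is less advanced than C7-H7. How evenly the changes are shared is put by the calculation as a synchronicity of 0.73 at the transition state.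

Where does that place the transition state? Over all three bonds, the three forming and breaking bonds have made 62% of their change in bond order on average at the transition state, and this is a late transition state.

The answer: a barrier of 121.3 kcal/mol in electronic energy at B3LYP-D3/TZVP in the gas phase (above the reactant as the data set optimised it on its own); a late transition state.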